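What has to happen for `O=[C:7]=[CH:3]Cl.CC[C:1](C)=[C:2]=O>>CC[C@@:1]1(C)[C:7](=O)[C@H:3](Cl)[C:2]1=O` to go, and how high is the barrier on the way?

Start with the bonds: C3-C2 forms, C7-C1 forms, C3-C7 drops to a single bond and C1-C2 drops to a single bond. Nothing breaks outright, and neither molecule gives up an atom.

Now look at each partner in turn. In `O=[C:7]=[CH:3]Cl` the chain runs from oxygen to C7 to C3, with a double bond on each side of C7, and C3 carries one hydrogen and the chlorine. In `CC[C:1](C)=[C:2]=O` the same kind of chain runs from oxygen to C2 to C1, with a double bond on each side of C2, and C1 carries a methyl group and an ethyl group. Both molecules are ketenes, so each one brings a carbon bonded to oxygen, C7 or C2, and a substituted carbon, C3 or C1.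

Next, pair them up. Each new bond joins the carbon bonded to oxygen in one molecule to the substituted carbon of the other one: C3 goes to C2, and C1 goes to C7. Follow the atoms round `CC[C@:1]1(C)[C:2](=O)[C@@H:3](Cl)[C:7]1=O` and you pass C1, C7, C3, C2 and come back to C1, a four-membered ring of carbon atoms. C7 and C2 keep their oxygens as ketone groups, and C1 and C3 lie between them on either side of the ring. The chlorine stays on C3, and the methyl and ethyl groups stay on C1. Count the neighbours as well: C1 and C3 each go from three to four, and C7 and C2 each go from two to three. The drawn product also fixes a configuration at C1 and at C3.

Energies are electronic, at B3LYP-D3(BJ)/def2-SVP; the barrier is counted from the complex of the two partners; each number in a solvent rests on single points at the gas-phase geometries and is set against the gas phase; 0.5 kcal/mol or less counts as about the same. For this step the calculation finds a barrier of 23.6 kcal/mol in the gas phase. In the conductor-like model acetonitrile lowers the barrier by 4.7 kcal/mol and toluene lowers it by 2.4 kcal/mol. In SMD acetonitrile lowers the barrier by 4.9 kcal/mol and toluene lowers it by 2.3 kcal/mol. Which of the two continuum models is used, the conductor-like one or SMD, moves the barrier by no more than 0.5 kcal/mol for either solvent. Charges are IAO charges. The labelled atoms are C1, C2, C3 and C7 as drawn, and at them C3-C2 forms, C7-C1 forms, C3-C7 drops to a single bond and C1-C2 drops to a single bond. Signs aside, the labelled atoms bear 0.20 e less charge at the transition state than at the reactant end of the path. Of every 100 steps computed alike whose labelled atoms bear over 0.10 e less charge, signs aside, at the transition state, acetonitrile in the conductor-like model lowers the barrier in 31, leaves it about the same in 38 and raises it in 31: this step is one of the 31 with the lower barrier; in SMD acetonitrile lowers this step's barrier.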